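`C1CC[CH:6]([C:2](=[O:1])[N:7]([CH2:5]CC2CCN(CC2)Cc2ccccc2)[c:4]2cccc[cH:3]2)CC1`

The nitrogen N7 carries the carbonyl carbon C2, the phenyl ring through C4, and the methylene carbon C5. C2 bears O1 and, through C6, a cyclohexane ring, while C5 leads through another methylene to a piperidine ring whose nitrogen holds a benzyl group. The full structure is `C1CC[CH:6]([C:2](=[O:1])[N:7]([CH2:5]CC2CCN(CC2)Cc2ccccc2)[c:4]2cccc[cH:3]2)CC1`. What happens here is a turn around the bond from carbon to nitrogen of an N-aryl amide. The axis is C2-N7, with O1 on one side of the amide and C6 on the other, and each group on N7 faces one of these two atoms. Both energies and geometries rest on a neural network potential, OrbMol v2. The drawing leaves several matters open. Which group on N7 faces O1 at each end of the motion? How do the two groups pass the carbonyl at the top of the path? Does the axis bond stretch there, and does N7 stay flat? Does the phenyl ring hold its orientation, or does it move as well? How much energy does the passage cost? C5 and C4 trade places: C5 is on the side of O1 before the turn, C4 after the turn. At the transition state both groups on N7 lean toward O1, one on each face of the carbonyl plane. The dihedral angle O1-C2-N7-C5 reads 73° at the transition state, against about -5° before the turn and about 175° after the turn. Before the turn the torsion O1-C2-N7-C4 is about 155°, at the transition state -75°, after the turn about 0°. C2-N7 is 1.38 Å before the turn, 1.44 Å at the transition state and 1.38 Å after the turn. The angle sum at N7 reads about 350° in the transition structure, against 357° before the turn and 360° after the turn. N7-C4 turns as well on the way; at the saddle point the departure from flat about N7-C4 comes to about 20°; it is about 65° before the turn and about 55° after the turn. C2-C6 passes from 1.52 Å before the turn to 1.51 Å at the saddle and to 1.52 Å after the turn. The potential approximates ωB97M-V in def2-TZVPD. At the saddle point C2-O1 measures 1.20 Å; it is 1.22 Å before the turn and 1.22 Å after the turn. Gas-phase electronic energy is meant, measured from the starting form, save where noted. The passage requires a climb of 15.1 kcal/mol in electronic energy to the saddle point, with 14.8 kcal/mol as the free energy of activation at 298 K (low modes treated after Grimme) alongside it. The path began from a single initial conformer. Counted from the start, the final form is 3.5 kcal/mol higher in electronic energy, and in free energy at 298 K, the end minus the start is 3.6 kcal/mol. The energy profile also gives 11.6 kcal/mol in electronic energy for the reverse step. Just one of the two paths over the top was computed.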